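How far along its path does the saddle point of this step lie, and does the step go with the others of its class?

Let us begin at the reactant end of the path, before any bond has started to change. The reaction as drawn is `C[C:7](=[O:6])[N-:5][N+:4]#[C:2]c1cccc(F)c1>>C[c:7]1[o:6][c:2](-c2cccc(F)c2)[n:4][n:5]1`. As drawn, from left to right, this step is a ring closure of an N-acyl nitrile imine to a 1,3,4-oxadiazole.

Take the left side atom by atom. At one end stands an acetyl group: its carbonyl carbon is C7, which carries a methyl group and the oxygen O6, drawn with a double bond. C7 is attached to N5, which bears a formal negative charge. N5 is joined to N4, which bears a formal positive charge. N4 is drawn with a triple bond to C2, and C2 carries a phenyl ring with a fluorine meta to the point of attachment. The two formal charges stand on neighbouring atoms, and the molecule is neutral overall. The reacting atoms form an open chain that runs O6, C7, N5, N4, C2, with O6 and C2 as its two ends.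

Now the right side. The product is drawn with no formal charges. It is a five-membered ring of one oxygen, two carbons and two nitrogens. Walking round it from O6, we meet C2, N4, N5 and C7, and then come back to O6. The methyl group is still on C7, and the fluorophenyl group is still on C2. No atom leaves the molecule, and the product is an isomer of the reactant.

Which bonds change? One bond forms, C2-O6, and it closes the ring. No bond breaks. The other changes are changes of order along the chain. C7-O6, a double bond on the left, drops to a single bond. N5-C7, a single bond on the left, gains double-bond character. C2-N4, a triple bond on the left, ends as a bond of the ring. N4 and N5 stay joined throughout. The bond to watch along the path is C2-O6.

At B3LYP-D3(BJ)/def2-SVP in the gas phase: electronic energies, counted from the minimum at the reactant end of the path; a bond's progress is the share made of its change in Wiberg bond order between the path's two ends. The step has a barrier of 5.9 kcal/mol and a reaction energy of -33.7 kcal/mol. At the saddle point C2-O6 measures 2.33 Å (bond order 0.21). The 97 steps of its class, computed alike, have a median of 16% for how far the forming bond has come at the saddle point, and eight of ten lie between 15% and 17%; here it is 16%: this step lies at that median. Cut in two at their median reaction energy, -31.8 kcal/mol, these steps stand so: the more downhill half has its saddle points at a median of 16%, the other half at 16%: within a point of each other: in this class the two halves do not part; this step is of the more downhill half. Three classes computed alike, in the order of their median reaction energies, each with that median and with the median of how far the bonds have come at its saddle points: a transfer of two hydrogens from a dihydroarene to an alkene, drawn as one step, 33 steps: -39.0 kcal/mol, 40%; this step's class, 97 steps: -31.8 kcal/mol, 16%; a loss of carbon monoxide from a pyrrole-2,3-dione to an imidoylketene, 182 steps: +37.8 kcal/mol, 74%. In this step's class the bonds have come within one point of the class's median in eight of ten or more of the steps: so much to allow for on a next step of the class. This step's reaction energy is better taken from ωB97M-V/def2-TZVP, which on the same geometries gives -42.7 kcal/mol. At ωB97M-V/def2-TZVP the median reaction energy for this step's class would be about -41 kcal/mol in place of -31.8 kcal/mol. At ωB97M-V/def2-TZVP the median reaction energy for the loss of carbon monoxide from a pyrrole-2,3-dione to an imidoylketene would be about +29 kcal/mol in place of +37.8 kcal/mol.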